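One reactant, two channels. The reactant is `C/[C:2](O)=[C:3](\N)[CH:4]=O`. I read it atom by atom. C2 carries the methyl group and the hydroxyl group. C3 carries the amino group. C2 and C3 share a double bond. C4 is the formyl carbon, bonded to C3, and H4 is bonded to C4.

Channel 1 is drawn like this: `C/[C:2](O)=[C:3](\N)[CH:4]=O>>C[CH:2](O)[C:3](N)=[C:4]=O`. I list what changes. C2-H4 forms. C4-H4 breaks. C2-C3 drops to a single bond. C3-C4 rises to a double bond. The product is one molecule, and its C4 has double bonds to C3 and to oxygen.

Channel 2 touches other bonds: `C/[C:2]([OH:9])=[C:3](\N)[CH:4]=O>>C[C:2]#[C:3]N.O=[CH:4][OH:9]`. Here the hydroxyl oxygen is labelled O9. C4-O9 forms. C3-C4 breaks. C2-O9 breaks. On the product side C2 and C3 share a triple bond. That side has two molecules, `CC#CN` and `O=[CH:4][OH:9]`. C4 keeps its hydrogen and its oxygen.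

Both saddle points have a ring of four reacting atoms: C2, C3 and C4 with H4 in channel 1, with O9 in channel 2. That is the fork. I have three questions. Where do the changing bonds stand at each saddle point? How high is each barrier? What sets the two transition states apart?

Now the saddle points, with one convention fixed: charges are IAO charges and bond orders are Wiberg bond orders in the IAO basis, at B3LYP-D3(BJ)/def2-SVP on the data set's geometries.

I take channel 1. Which of its two carbons is H4 closer to? C4-H4 at the transition state of channel 1, 1.32 Å, is shorter than C2-H4, 1.62 Å. I look at the atoms of that contact. The calculation finds C2 with a charge of 0.32 e at the transition state of channel 1, with C4 with a charge of 0.24 e, and H4 with a charge of 0.03 e.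

Now channel 2. Three distances matter here. The optimised structure has C4-O9 at 1.59 Å and C3-C4 at 1.67 Å and C2-O9 at 2.05 Å at the transition state of channel 2. I note its charges as well: C2 with a charge of 0.10 e, C4 with a charge of 0.34 e and O9 with a charge of -0.55 e.

I have both geometries. Now I need heights. I fix one convention for them: what follows is electronic energy at B3LYP-D3/TZVP in the gas phase wherever nothing else is named, with each barrier counted from the reactant as the data set optimised it on its own. The energies are the RGD1 data set's own, at B3LYP-D3/TZVP; the set assigned each saddle point to its reaction with a trained classifier and reports no path followed from any of them at a DFT level; bond orders and charges are ours, at B3LYP-D3(BJ)/def2-SVP on the data set's geometries. Both barriers come in one statement: from channel 1 to channel 2 the barrier in electronic energy at B3LYP-D3/TZVP in the gas phase (above the reactant as the data set optimised it on its own) goes up by 14.0 kcal/mol, from 60.7 kcal/mol to 74.7 kcal/mol. No winner is named among these channels: the data set holds further channels from this reactant that are not told here.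

What about the two sides of each channel? I put the products of both beside each other: the reaction energy in electronic energy at B3LYP-D3/TZVP in the gas phase (between the molecules of the two sides, each as the data set optimised it on its own) on channel 1, 16.0 kcal/mol, is lower than that on channel 2, 31.4 kcal/mol.

What sets the saddle points apart? I ask where each stands as a whole: the transition state of channel 1 is early, and the transition state of channel 2 is central. Channel 2 has three bonds that form or break. I set C4-O9 beside C3-C4: at the transition state of channel 2, C4-O9 is further along than C3-C4. I set C3-C4 beside C2-O9: at the transition state of channel 2, C3-C4 is less advanced than C2-O9.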